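How high is the barrier on each of the two paths by which an acyl ketene and an alkyne can join into a six-membered ring, and what goes with the difference between them?

The ketene partner is `C[Si](C)(C)[C:9](=[O:10])[CH:5]=[C:7]=[O:8]`. A trimethylsilyl group sits on the acyl carbon C9, which also carries the acyl oxygen O10. The methine carbon C5 links C9 to the ketene carbon C7, and C7 bears O8. The alkyne partner is `CO[C:4]#[CH:3]`. A methoxy group sits on C4, and C3 is the terminal carbon with its hydrogen.

The chain O10, C9, C5, C7 offers two ends to the two alkyne carbons, and two bonds form. The alkyne can meet those ends in two ways. On the path named substituted carbon at acyl oxygen, drawn as `C[Si](C)(C)[C:9](=[O:10])[CH:5]=[C:7]=[O:8].CO[C:4]#[CH:3]>>CO[c:4]1[o:10][c:9]([Si](C)(C)C)[cH:5][c:7](=[O:8])[cH:3]1`, O10-C4 and C7-C3 are the new bonds. On the path named substituted carbon at ketene carbon, drawn as `C[Si](C)(C)[C:9](=[O:10])[CH:5]=[C:7]=[O:8].CO[C:4]#[CH:3]>>CO[c:4]1[c:7](=[O:8])[cH:5][c:9]([Si](C)(C)C)[o:10][cH:3]1`, O10-C3 and C7-C4 are the new bonds. In both, C9-C5 rises to a double bond, C3-C4 drops from a triple to a double bond, and O10-C9 and C5-C7 drop to a single bond. The two paths thus differ in which alkyne carbon goes to which end of the chain.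

The forecaster reasoned that C7 would be the electrophilic end of the chain and O10 its nucleophilic end. It reasoned that the methoxy group on C4 would push electron density onto C3, and it thought that C4 could best bear positive charge once C3 had attacked. On the acyl oxygen path, C3 would attack C7 and the methoxy group would stabilize the charge at C4 until O10 closed onto it. In the forecaster's view the ketene carbon path would be mismatched, with C4 having to act as the nucleophile and no stabilization for the charge at C3. The forecaster expected that the substituted carbon at acyl oxygen path would have the lower barrier, and it also guessed how wide the gap would be.

Energies are given in electronic energy at ωB97M-V/def2-TZVP//B3LYP-D3(BJ)/def2-SVP in the gas phase, unless something else is named, and a barrier is counted from the separated molecules. The blind forecast that the substituted carbon at acyl oxygen path would have the lower barrier holds: the barrier in electronic energy above the separated molecules at ωB97M-V/def2-TZVP//B3LYP-D3(BJ)/def2-SVP in the gas phase on the substituted carbon at acyl oxygen path, 10.4 kcal/mol, is lower than that on the substituted carbon at ketene carbon path, 24.7 kcal/mol. On the width of the gap, the blind forecast of 6.0 kcal/mol for the gap by which the substituted carbon at acyl oxygen path would lie below the other, both barriers taken in electronic energy above the separated molecules at ωB97M-V/def2-TZVP//B3LYP-D3(BJ)/def2-SVP in the gas phase, came out 8.3 kcal/mol too small.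

Next come the saddle points themselves, where the two new bonds of each path can be compared. The bond orders are of Wiberg's kind, in the IAO basis and the charges are IAO charges, at B3LYP-D3(BJ)/def2-SVP. The calculation has O10-C4 at 2.63 Å and C7-C3 at 2.12 Å at the transition state of the substituted carbon at acyl oxygen path. C7-C3 is further along than O10-C4 at the transition state of the substituted carbon at acyl oxygen path. The optimised structure on the other path has O10-C3 at 2.17 Å and C7-C4 at 2.16 Å at the transition state of the substituted carbon at ketene carbon path. The transition state is early in both paths.

Now the two barriers, read from their common zero. In the calculation, the barrier in electronic energy above the separated molecules at ωB97M-V/def2-TZVP//B3LYP-D3(BJ)/def2-SVP in the gas phase of the substituted carbon at ketene carbon path lies 14.3 kcal/mol above that of the substituted carbon at acyl oxygen path. The substituted carbon at acyl oxygen path is favoured over the substituted carbon at ketene carbon path, of the paths computed. A second pair of barriers can stand beside these: the barrier in electronic energy above the separated molecules at B3LYP-D3(BJ)/def2-SVP in the gas phase on the substituted carbon at ketene carbon path, 16.6 kcal/mol, is higher than that on the substituted carbon at acyl oxygen path, 3.1 kcal/mol. For the two products, the reaction energy in electronic energy between the separate, relaxed molecules of the two sides at ωB97M-V/def2-TZVP//B3LYP-D3(BJ)/def2-SVP in the gas phase on the substituted carbon at ketene carbon path, -65.1 kcal/mol, is higher than that on the substituted carbon at acyl oxygen path, -74.7 kcal/mol.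

Now the charges at the two transition states, beginning with the ketene carbon. The charge on C7 at the transition state of the substituted carbon at acyl oxygen path, 0.44 e, and that at the transition state of the substituted carbon at ketene carbon path, 0.44 e, are about the same. The alkyne carbons come next, and the calculation shows C4 with a charge of 0.27 e at the transition state of the substituted carbon at acyl oxygen path and C3 with a charge of -0.33 e. Their partners on the other path are C3 with a charge of -0.17 e at the transition state of the substituted carbon at ketene carbon path and C4 with a charge of 0.08 e. At the acyl oxygen, the charge on O10 at the transition state of the substituted carbon at acyl oxygen path, -0.50 e, is more negative than that at the transition state of the substituted carbon at ketene carbon path, -0.42 e. Does the charge on O10 go along with the barrier in this pair?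

In this pair the lower barrier in electronic energy above the separated molecules at ωB97M-V/def2-TZVP//B3LYP-D3(BJ)/def2-SVP in the gas phase goes with the more negative charge on O10 at the transition state.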